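Start with the reaction as drawn: `C/[N:5]=[N+:7](\C)[N-:8]C(=O)C(F)(F)F.C[C:9]#[C:4]CC#N>>C[N:5]1[N:7](C)[N:8](C(=O)C(F)(F)F)[C:4](CC#N)=[C:9]1C`. The chain of three nitrogens carries a methyl group on N5 and another on N7, and N8, with its formal negative charge, carries the trifluoroacetyl group. On the alkyne, C9 carries a methyl group and C4 carries a methylene leading to the cyano group. The acetyl member starts from `C/[N:5]=[N+:7](\C)[N-:8]C(C)=O`, with a methyl group in place of the trifluoromethyl group. The one change lies in the acyl group on N8, an atom that gains a bond. Two bonds form, N5-C9 and N8-C4, and a ring of five atoms closes.

The forecaster reasoned that electron density would flow from the nitrogen chain into the alkyne on the approach to the transition state. It reasoned that the barrier should depend on how nucleophilic N8 would be. The forecaster expected the trifluoroacetyl group to pull density off N8 through the carbonyl much more strongly than the acetyl group. The forecaster argued that this pull would stabilise the separated molecule more than the transition state. The forecaster expected the acetyl member to have the lower barrier, and it guessed a definite size for the gap.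

What follows is electronic energy at ωB97M-V/def2-TZVP on geometries from B3LYP-D3(BJ)/def2-SVP in the gas phase wherever nothing else is named, with each barrier counted from the separated molecules. On the order of the pair, the blind forecast that the acetyl member would have the lower barrier holds: the barrier in electronic energy above the separated molecules at ωB97M-V/def2-TZVP//B3LYP-D3(BJ)/def2-SVP in the gas phase for the trifluoroacetyl member, 10.5 kcal/mol, is higher than that for the acetyl member, 8.8 kcal/mol. Side by side in the calculation, the barrier in electronic energy above the separated molecules at ωB97M-V/def2-TZVP//B3LYP-D3(BJ)/def2-SVP in the gas phase of the acetyl member lies 1.7 kcal/mol below that of the trifluoroacetyl member. The blind forecast of 2.5 kcal/mol for the gap by which the acetyl member would lie below the other, both barriers taken in electronic energy above the separated molecules at ωB97M-V/def2-TZVP//B3LYP-D3(BJ)/def2-SVP in the gas phase, came out 0.8 kcal/mol too large, which counts as a hit.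

Now the bonds at each transition state. The bond orders are of Wiberg's kind, in the IAO basis, at B3LYP-D3(BJ)/def2-SVP. The acyl group stands on N8. The bond to ask about is N8-C4, with N5-C9 at the other end of the nitrogen chain as its partner. N8-C4 and N5-C9 are about equally far along at the transition state of the trifluoroacetyl member, and at the transition state of the acetyl member, N8-C4 and N5-C9 are about equally far along. As for the place on the path, the transition state is early in both members. Across the pair, the two members are about the same in the mean share of their change in bond order that the two forming bonds have made, the share of its change in bond order that N5-C9 has made, the share of its change in bond order that N8-C4 has made and the synchronicity, all at the transition state.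

Then the end of the step, with the ring closed. Here the reaction energy in electronic energy between the separate, relaxed molecules of the two sides at ωB97M-V/def2-TZVP//B3LYP-D3(BJ)/def2-SVP in the gas phase for the acetyl member, -67.3 kcal/mol, is lower than that for the trifluoroacetyl member, -63.9 kcal/mol. The geometries come from a second method, and there the barrier in electronic energy above the separated molecules at B3LYP-D3(BJ)/def2-SVP in the gas phase for the acetyl member, 2.5 kcal/mol, is lower than that for the trifluoroacetyl member, 3.9 kcal/mol.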